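The reaction as drawn is `C1COC([C:5]#[N+:4][S-:8])O1.C1C[C:3](=[O:9])CCO1>>C1C[C:3]2(CCO1)[C:5](C1OCCO1)=[N:4][S:8][O:9]2`. On the left stands a nitrile sulfide: C5 is triply bonded to N4, N4 carries the formal plus charge, and S8, bonded to N4, carries the formal minus charge. C5 bears one substituent, a saturated five-membered ring with two oxygens, attached through the ring carbon that sits between those oxygens. That acetal carbon carries one hydrogen. The partner is a six-membered cyclic ketone. Its carbonyl carbon C3 is flanked by two methylene groups, and the ring oxygen stands across the ring from C3. O9 is the carbonyl oxygen.

As drawn, from left to right, this step is a 1,3-dipolar cycloaddition of a nitrile sulfide to a carbonyl group. This way round is one of two ways in which these two partners could add; calculation alone does not settle which way such partners take in an experiment.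

Two bonds form: C5-C3 joins the nitrile carbon to the carbonyl carbon, and S8-O9 joins the sulfur to the carbonyl oxygen. C3-O9 drops to a single bond. The triple bond between C5 and N4 is a double bond in the product, and the formal charges on N4 and S8 are gone. The product has a new five-membered ring of C3, C5, N4, S8 and O9. This ring shares C3 with the six-membered ring, which makes C3 a spiro centre bearing O9, C5 and the two methylene groups. C5 bears the acetal ring and its double bond to N4.

The geometries come from B3LYP-D3(BJ)/def2-SVP; the barriers, electronic energies in the gas phase, count from the separated molecules. The barrier of this step: 14.3 kcal/mol at B3LYP-D3(BJ)/def2-SVP; 17.7 kcal/mol at B3LYP-D3(BJ)/def2-TZVP; the move, +3.4 kcal/mol. In its class 52 steps are computed alike, median move +3.3 kcal/mol; the middle eight tenths reach from +2.4 kcal/mol to +4.2 kcal/mol: this step lies inside that span. The barrier at B3LYP-D3(BJ)/def2-TZVP of a next step computed alike is estimated by its barrier at B3LYP-D3(BJ)/def2-SVP with the class's median added, give or take 0.9 kcal/mol: the sum lay that near in eight of ten or more of the steps counted. With no median added, this step's two barriers, 14.3 kcal/mol and 17.7 kcal/mol, are 3.4 kcal/mol apart; the class's median added gives a sum of 17.6 kcal/mol, 0.1 kcal/mol away: within the allowance. None of the 52 steps counted is this step.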